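Look at the drawing: `CC(=O)OC[C:3]#[N+:6][CH-:1][C:5](C(C)(C)C)=[O:8]>>CC(=O)OC[c:3]1[n:6][cH:1][c:5](C(C)(C)C)[o:8]1`. C3, the carbon of the triple bond to N6, carries a methylene that bears the acetate ester group. N6 has the formal positive charge, and C1 beside it has the formal negative charge. C1 is joined to C5, the carbonyl carbon, which bears the tert-butyl group and the oxygen O8. What has to happen? O8 must reach C3: C3-O8 forms. C5-O8 drops to a single bond, C3-N6 drops from a triple to a double bond, and C1-C5 gains double-bond character. The right-hand side shows a five-membered ring holding one nitrogen and one oxygen. The step drawn here, read from left to right, is a ring closure of a C-acyl nitrile ylide to an oxazole.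

So how high is the barrier, and what do you mean when you say "the barrier"? Is it one number, or several? Start with the convention: unless something else is named, an energy here is an electronic energy at ωB97M-V/def2-TZVP on geometries from B3LYP-D3(BJ)/def2-SVP in the gas phase and a barrier is counted from the reactant at its lowest located minimum. On that footing the closure has a barrier that comes to 1.9 kcal/mol above the reactant at its lowest located minimum, in electronic energy at ωB97M-V/def2-TZVP//B3LYP-D3(BJ)/def2-SVP in the gas phase.

Now change the kind of energy, one term at a time. Zero-point energy is the vibrational energy a molecule keeps even at absolute zero. With that term in, you arrive at a barrier that comes to 1.9 kcal/mol above the reactant at its lowest located minimum, in electronic energy with zero-point energy at ωB97M-V/def2-TZVP//B3LYP-D3(BJ)/def2-SVP in the gas phase. On the same question, at B3LYP-D3(BJ)/def2-SVP in the gas phase, electronic energy with zero-point energy in place of electronic energy moves the barrier, counted from the reactant at its lowest located minimum, by 0.0 kcal/mol: the two values count as about the same.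

What about the thermal terms? Here you meet a barrier that comes to 1.2 kcal/mol above the reactant at its lowest located minimum, in enthalpy at ωB97M-V/def2-TZVP//B3LYP-D3(BJ)/def2-SVP in the gas phase. Look at the same switch on the geometry's own level: at B3LYP-D3(BJ)/def2-SVP in the gas phase, enthalpy in place of electronic energy moves the barrier, counted from the reactant at its lowest located minimum, by 0.7 kcal/mol: the two values count as about the same. The next stop is a barrier that comes to 2.9 kcal/mol above the reactant at its lowest located minimum, in free energy (harmonic, 1 atm) at ωB97M-V/def2-TZVP//B3LYP-D3(BJ)/def2-SVP in the gas phase. The low modes come next, with a barrier that comes to 2.6 kcal/mol above the reactant at its lowest located minimum, in free energy (low modes after Grimme, 1 atm) at ωB97M-V/def2-TZVP//B3LYP-D3(BJ)/def2-SVP in the gas phase. For that switch, at B3LYP-D3(BJ)/def2-SVP in the gas phase, free energy (low modes after Grimme, 1 atm) in place of electronic energy moves the barrier, counted from the reactant at its lowest located minimum, by 0.7 kcal/mol: the two values count as about the same.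

And the standard state? The calculation places the harmonic treatment at a barrier that comes to 2.9 kcal/mol above the reactant at its lowest located minimum, in free energy (harmonic, 1 M) at ωB97M-V/def2-TZVP//B3LYP-D3(BJ)/def2-SVP in the gas phase. The treatment of low modes stands at a barrier that comes to 2.6 kcal/mol above the reactant at its lowest located minimum, in free energy (low modes after Grimme, 1 M) at ωB97M-V/def2-TZVP//B3LYP-D3(BJ)/def2-SVP in the gas phase. Once more on the geometry's own level, at B3LYP-D3(BJ)/def2-SVP in the gas phase, free energy (low modes after Grimme, 1 M) in place of electronic energy moves the barrier, counted from the reactant at its lowest located minimum, by 0.7 kcal/mol: the two values count as about the same.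

Now keep the structures and change the method. One set of structures, the saddle point and the minima on both sides as optimised at B3LYP-D3(BJ)/def2-SVP, gives a barrier in electronic energy above the reactant at its lowest located minimum in the gas phase of 2.5 kcal/mol at B3LYP-D3(BJ)/def2-SVP, 3.3 kcal/mol at M06-2X/6-31G(d), 3.8 kcal/mol at M06-2X/def2-TZVP, 2.5 kcal/mol at PBE0-D3(BJ)/def2-SVP and 1.9 kcal/mol at ωB97M-V/def2-TZVP. Go through the methods in turn. Set against B3LYP-D3(BJ)/def2-SVP, M06-2X/6-31G(d)//B3LYP-D3(BJ)/def2-SVP moves the barrier, counted from the reactant at its lowest located minimum, by 0.8 kcal/mol: the two values count as about the same; both barriers are in electronic energy in the gas phase. Next, set against B3LYP-D3(BJ)/def2-SVP, M06-2X/def2-TZVP//B3LYP-D3(BJ)/def2-SVP raises the barrier, counted from the reactant at its lowest located minimum, by 1.3 kcal/mol; both barriers are in electronic energy in the gas phase. Finally, set against B3LYP-D3(BJ)/def2-SVP, PBE0-D3(BJ)/def2-SVP//B3LYP-D3(BJ)/def2-SVP moves the barrier, counted from the reactant at its lowest located minimum, by 0.0 kcal/mol: the two values count as about the same; both barriers are in electronic energy in the gas phase.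

Where does the step lead? The path shows a -39.1 kcal/mol reaction energy between the minima at the two ends of the path, in electronic energy at B3LYP-D3(BJ)/def2-SVP in the gas phase. The closure has a -46.9 kcal/mol reaction energy between the minima at the two ends of the path, in electronic energy at ωB97M-V/def2-TZVP//B3LYP-D3(BJ)/def2-SVP in the gas phase.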